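`COC(=O)[CH:9]=[N+:8]=[N-:4].CCN(C)[C:3]#[N:6]>>CCN(C)[C:3]1=[N:6][N:4]=[N:8][C@@H:9]1C(=O)OC`

`[CH2:9]=[N+:8]=[N-:4].CCN(C)[C:3]#[N:6]>>CCN(C)[C:3]1=[N:6][N:4]=[N:8][CH2:9]1`

The two reactions shown share their class: either one, taken from left to right as drawn, is a 1,3-dipolar cycloaddition of a diazo compound to a cyano group.

One group is all that separates the two drawings: the methoxycarbonyl member has a methoxycarbonyl group on C9, and the hydrogen member has a hydrogen there. Each left-hand side holds two molecules. One is the diazo compound, the chain C9, N8, N4, with a positive charge drawn on N8 and a negative charge on N4. The other, the same in both members, is a cyano compound: C3 bears an amino nitrogen with an ethyl and a methyl group, and N6 is the cyano nitrogen. Each right-hand side holds one molecule, a five-membered ring of C3, N6, N4, N8 and C9, with both drawn charges gone. Two bonds are new there: C9-C3 and N4-N6. Every pair of atoms bonded on the left stays bonded on the right. C9-N8 drops to a single bond, and the C3-N6 triple bond is a double bond on the right. The changed group sits directly on C9, an atom whose bonds change, on both sides of the arrow: on the diazo carbon at the left, and on the ring carbon between C3 and N8 at the right.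

The structures of reactants and products were optimised once, at B3LYP-D3(BJ)/def2-SVP, and their harmonic frequencies come from that level too; two reaction energies within 1.0 kcal/mol of each other are too close to call; otherwise the more negative one is named as the lower; only the kind of energy changes; level and medium stay B3LYP-D3(BJ)/def2-SVP and the gas phase; one definition serves both members: right-hand side less left-hand side, taken between the separate, relaxed molecules of the two sides; free energy is meant at 298.15 K, with each molecule as an ideal gas at 1 atm; a product that is one molecule has less free motion than the two reactants had, and only the free energy counts that loss of entropy.

The reaction energies in electronic energy are -16.9 kcal/mol (the methoxycarbonyl member) and -24.5 kcal/mol (the hydrogen member); the difference comes to 7.6 kcal/mol, and the lower value belongs to the hydrogen member.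

In free energy, 0.7 kcal/mol is computed as the reaction energy of the methoxycarbonyl member, -7.1 kcal/mol as that of the hydrogen member; the two differ by 7.8 kcal/mol, with the hydrogen member the lower.

Subtracting the methoxycarbonyl member's reaction energy from the hydrogen member's gives the energy of a formal exchange: the hydrogen member's reaction forwards, the methoxycarbonyl member's backwards.

The shifts from electronic energy to free energy are +17.6 kcal/mol (the methoxycarbonyl member) and +17.4 kcal/mol (the hydrogen member); the difference between the two changes by 0.2 kcal/mol, from -7.6 kcal/mol to -7.8 kcal/mol.

In this class, where 47 pairs of 39 reactions are counted, by size, reaction energies shift by 17.2 kcal/mol in the median and differences change by 0.5 kcal/mol; eight in ten differences change by no more than 1.3 kcal/mol; of 38 pairs with a lower member in electronic energy, that member is still the lower in free energy in 29, the other one in none, and the call is too close in 9; that count includes this pair.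

Given a further pair from this class, no correction is applied: the difference in electronic energy is taken over in free energy, and eight times out of ten that misses by 1.3 kcal/mol or less; of the 38 ranked pairs the ranking survives in 29; the 0.5 kcal/mol of a difference compares with 17.2 kcal/mol for a reaction energy on its own: at least double; what is measured is the change of the kind of energy, not the error of the harmonic treatment.

This pair: a change of 0.2 kcal/mol in the difference, within the 1.3 kcal/mol that covers eight pairs in ten; and the hydrogen member keeps the lower reaction energy from electronic energy to free energy.

How often such an estimate holds was counted on some computed cases of the class; for further cases it may hold less often.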